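`Fc1c(F)c(F)c([CH2:2][C:5][Cl:3])c(F)c1F`

To make, H2-C5, and to break, H2-C2, both read off `Fc1c(F)c(F)c([CH2:2][C:5][Cl:3])c(F)c1F>>Fc1c(F)c(F)c(/[CH:2]=[CH:5]\[Cl:3])c(F)c1F`. As drawn, from left to right, this step is a 1,2-shift of hydrogen in a singlet carbene.

Reactant first. The left-hand molecule is built on a six-membered benzene ring that carries five fluorines and one side chain, which makes it a pentafluorophenyl group on a two-carbon chain. Every ring carbon bears a substituent, and the chain is the only one that is not fluorine. C2 is the chain carbon joined to the ring. It is a methylene carbon with four bonds as drawn: to the ring, to H2, to a second, unnamed hydrogen, and to C5. C5 is the carbene centre, drawn with two bonds, one to C2 and one to Cl3, and it bears no hydrogen at all. C2 and C5 are directly bonded, so H2 stays on the same two-carbon unit: it leaves C2 and ends up on C5. The unnamed hydrogen and the ring stay on C2. Cl3 stays on C5, and C5-Cl3 is drawn as a single bond on both sides. The ring and its five carbon-fluorine bonds are drawn the same on both sides as well.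

What is new in the product is the alkene: C2-C5 rises to a double bond, with C2 now bearing the ring and one hydrogen, and C5 bearing Cl3 and the former H2. The ring and Cl3 are drawn cis across that double bond.

Both barriers are electronic energies in the gas phase, counted from the reactant at its lowest located minimum, on geometries from B3LYP-D3(BJ)/def2-SVP. This step's barrier reads 12.7 kcal/mol at B3LYP-D3(BJ)/def2-SVP and 13.0 kcal/mol at ωB97M-V/def2-TZVP, a move by +0.3 kcal/mol. The 117 steps of its class computed alike show +0.8 kcal/mol in the median for that change, eight of ten between -0.7 kcal/mol and +2.2 kcal/mol: this step lies inside that span. A next step of this class computed alike: its barrier at B3LYP-D3(BJ)/def2-SVP plus the class's median, give or take 1.5 kcal/mol, is what to expect at ωB97M-V/def2-TZVP: it held in eight of ten or more of these steps. This step's own sum, 13.5 kcal/mol, misses its barrier at ωB97M-V/def2-TZVP by 0.5 kcal/mol: within the allowance; without the median added the miss is 0.3 kcal/mol; this step is itself among the 117 steps counted.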